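The acetamido member: `CC/[CH:7]=[N+:9](/C)[O-:3].CC(=O)N[CH:5]=[CH2:6]>>CC[C@@H:7]1[N:9](C)[O:3][C@@H:5](NC(C)=O)[CH2:6]1`

The methoxycarbonyl member: `CC/[CH:7]=[N+:9](/C)[O-:3].COC(=O)[CH:5]=[CH2:6]>>CC[C@H:7]1[N:9](C)[O:3][C@H:5](C(=O)OC)[CH2:6]1`

The two reactions drawn here belong to one class: read from left to right, each is a 1,3-dipolar cycloaddition of a nitrone to an alkene.

Same in both: the nitrone, and the way it adds. C7 carries an ethyl group and one hydrogen and is double-bonded to N9. N9 carries a methyl group and the formal positive charge, and O3, bonded to N9, has the formal negative charge. The partner each time is an alkene with a terminal methylene carbon, C6, double-bonded to C5. In both reactions two bonds form: C7-C6 and O3-C5. C7-N9 drops to a single bond, C6-C5 drops to a single bond, and the drawn products carry no formal charges.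

Now the one group that differs. It stands on C5, directly on an atom that gains a bond, the new O3-C5. In the acetamido member that group is acetamido, joined to C5 through its nitrogen, which bears one hydrogen. In the methoxycarbonyl member it is methoxycarbonyl, a methyl ester joined to C5 through its carbonyl carbon. Each product is a saturated five-membered ring running O3, N9, C7, C6, C5, with the ethyl group on C7, the methyl group on N9 and the member's own group on C5.

Which barrier is the lower is said only for gaps over 1.0 kcal/mol; the geometries come from B3LYP-D3(BJ)/def2-SVP for both levels; the numbers compared are electronic energies in the gas phase; a barrier means, for both members, the height above the separated molecules.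

The acetamido member's barrier stands at 7.9 kcal/mol and the methoxycarbonyl member's at 2.4 kcal/mol at B3LYP-D3(BJ)/def2-SVP; between the two lies a gap of 5.5 kcal/mol, the methoxycarbonyl member being the lower.

The barriers at ωB97M-V/def2-TZVP are 15.0 kcal/mol for the acetamido member and 9.3 kcal/mol for the methoxycarbonyl member, a gap of 5.7 kcal/mol with the methoxycarbonyl member as the lower.

Going from B3LYP-D3(BJ)/def2-SVP to ωB97M-V/def2-TZVP, the barrier of the acetamido member moves by +7.1 kcal/mol, that of the methoxycarbonyl member by +6.9 kcal/mol; with its sign, as the methoxycarbonyl member's barrier less the acetamido member's, the gap reads -5.5 kcal/mol and then -5.7 kcal/mol: a move of 0.2 kcal/mol.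

Among 340 counted pairs that 432 reactions of the class form, 5.3 kcal/mol is the median size of a barrier's move and 0.6 kcal/mol that of a gap's; eight of ten gaps move by 1.0 kcal/mol or less; of the 249 pairs with a called gap at B3LYP-D3(BJ)/def2-SVP the order is the same at ωB97M-V/def2-TZVP for 214, the other way round for 1 and too close to call for 34; this pair is one of those counted.

If a further pair of this class is in question, the gap at ωB97M-V/def2-TZVP is estimated as the gap at B3LYP-D3(BJ)/def2-SVP, plus or minus 1.0 kcal/mol in eight cases of ten; a single barrier is another matter: its median move, 5.3 kcal/mol, is at least twice the gap's, 0.6 kcal/mol; these numbers are on the change of level alone, not on how true either level is.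

With 0.2 kcal/mol, the move of this pair's gap lies within the allowance of 1.0 kcal/mol; the pair's order holds: the methoxycarbonyl member has the lower barrier at B3LYP-D3(BJ)/def2-SVP and at ωB97M-V/def2-TZVP.

How often such an estimate holds was counted on some computed cases of the class; for further cases it may hold less often.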